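`COB(OC)[C:3]1=[CH:10][C@@:7]2(C)[N:5]=[N:8][C@@H:11]1[N:6]=[N:2]2>>COB(OC)[c:3]1[cH:11][n:8][n:5][c:7](C)[cH:10]1.[N:6]#[N:2]`

`C[C@@:7]12[N:5]=[N:8][C@@H:11]([N:6]=[N:2]1)[C:3](C)=[CH:10]2>>C[c:7]1[n:5][n:8][cH:11][c:3](C)[cH:10]1.[N:6]#[N:2]`

One class holds both reactions shown: taken from left to right as drawn, either one is a retro-Diels-Alder loss of dinitrogen from the bicyclic adduct of an azine and an alkyne.

In the dimethoxyboryl member and the methyl member alike, the left-hand side is one bicyclic molecule and the right-hand side two molecules: dinitrogen and a monocyclic six-membered ring with two adjacent nitrogen atoms. On the left, the bridgeheads C7 and C11 are linked by three two-atom bridges: C10 and C3, N5 and N8, N2 and N6. Two bonds break, C7-N2 and C11-N6, and both are gone from the right-hand side. N2 and N6 stand there as a separate molecule, and N2-N6, a double bond on the left, is a triple bond. The ring on the right consists of C3, C10, C7, N5, N8 and C11. C7-N5, C7-C10, C11-N8 and C11-C3, single bonds on the left, gain double-bond character in that ring, and N8-N5 and C3-C10, drawn double on the left, are ring bonds of that same kind.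

The one group that is changed stands on C3: dimethoxyboryl in the dimethoxyboryl member, methyl in the methyl member. On the left-hand side C3 is bonded to C11, so the group sits next to an atom that loses a nitrogen, on an atom with no bond broken. C7, the other such atom, lies two bonds from C3, through C10. On the right-hand side the group stands on C3, the ring atom between C10 and C11.

Which member has the lower, that is the more negative, reaction energy is said only for differences above 1.0 kcal/mol; one definition serves both members: right-hand side less left-hand side, taken between the separate, relaxed molecules of the two sides; only the kind of energy changes; level and medium stay B3LYP-D3(BJ)/def2-SVP and the gas phase; the four numbers rest on the structures optimised at B3LYP-D3(BJ)/def2-SVP, on which the harmonic frequencies are computed at the same level; free energy is meant at 298.15 K, with each molecule as an ideal gas at 1 atm; both reactions split one molecule into two; the entropy gained with the new free motion enters only the free energy, with a minus sign.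

The dimethoxyboryl member's reaction energy in electronic energy amounts to -55.6 kcal/mol, the methyl member's to -59.3 kcal/mol: the methyl member is lower in reaction energy by 3.7 kcal/mol.

For the reaction energy in free energy the calculation returns -69.4 kcal/mol for the dimethoxyboryl member and -73.6 kcal/mol for the methyl member; the methyl member's reaction energy is the lower of the two, by 4.2 kcal/mol.

The difference, the methyl member's reaction energy less the dimethoxyboryl member's, is itself a reaction energy: that of a formal exchange, the methyl member's reaction run forwards and the dimethoxyboryl member's run backwards.

The dimethoxyboryl member's reaction energy shifts by -13.8 kcal/mol between electronic energy and free energy; the methyl member's shifts by -14.3 kcal/mol; with its sign, the difference is -3.7 kcal/mol before and -4.2 kcal/mol after the change, 0.5 kcal/mol apart.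

In this class, where 48 pairs of 35 reactions are counted, one reaction energy shifts by 13.4 kcal/mol and a pair's difference by 0.2 kcal/mol (median sizes); in eight pairs out of ten the difference changes by 0.7 kcal/mol at most; a lower member can be named in electronic energy in 26 pairs: in free energy the same member is lower in 26, the other in none, and the call is too close in none; this pair is part of that count.

If a further pair from the class is to be judged, estimate the difference in free energy by the one in electronic energy; eight times out of ten the two lie within 0.7 kcal/mol; the lower member stays the lower in 26 of 26 pairs that can be ranked; one reaction energy alone shifts by 13.4 kcal/mol in the median, at least double the 0.2 kcal/mol of a difference; the 0.7 kcal/mol reflects how the differences scatter, not how accurate the harmonic treatment is.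

The rule, applied to this pair, misses by 0.5 kcal/mol, within the 0.7 kcal/mol allowed; and the methyl member keeps the lower reaction energy from electronic energy to free energy.

How often such an estimate holds was counted on some computed cases of the class; for further cases it may hold less often.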